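Notes for later, one pair of reactions. The trifluoromethyl member: `Fc1ccc([C:3]#[N+:9][O-:8])cc1.FC(F)(F)[C:5]#[CH:1]>>Fc1ccc(-[c:3]2[n:9][o:8][cH:1][c:5]2C(F)(F)F)cc1`. The methyl member: `Fc1ccc([C:3]#[N+:9][O-:8])cc1.C[C:5]#[CH:1]>>C[c:5]1[c:3](-c2ccc(F)cc2)[n:9][o:8][cH:1]1`.

One class holds both reactions shown: taken from left to right as drawn, either one is a 1,3-dipolar cycloaddition of a nitrile oxide to an alkyne.

One group is all that separates the two: C5 carries a trifluoromethyl group in the trifluoromethyl member and a methyl group in the methyl member. Left-hand side, both members: the same nitrile oxide, whose carbon C3 bears a para-fluorophenyl ring and is triple-bonded to N9, with N9 positive and joined to O8, which is negative. Beside it stands the alkyne, C5 triple-bonded to C1, with C1 bearing a hydrogen and C5 bearing the varied group. Right-hand side, both members: a five-membered ring of C3, N9, O8, C1 and C5, with the formal charges on N9 and O8 gone. Two bonds are new, and they close that ring: C3-C5 forms, joining the nitrile oxide carbon to the alkyne carbon that bears the group, and O8-C1 forms at the other end. What is gone is the pair of triple bonds: C3-N9 and C5-C1 are triple on the left-hand side and double in the ring as drawn. Now the place of the varied group. On the left-hand side it is bonded directly to C5, an alkyne carbon whose bonds change. On the right-hand side it stands on the same atom, now a ring atom at one end of the new C3-C5 bond, with C3 holding the fluorophenyl ring and C1 holding the hydrogen as its ring neighbours.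

Reaction energies are ranked with their signs, the more negative being the lower, and not ranked at 1.0 kcal/mol or less apart; both reaction energies are defined alike: the difference between the separate, relaxed molecules of the two sides, with the left-hand side subtracted; the same structures, those optimised in the gas phase, are used in both media; the level B3LYP-D3(BJ)/def2-SVP and electronic energy are common to the four reaction energies.

In the gas phase the trifluoromethyl member shows a reaction energy of -86.0 kcal/mol, the methyl member one of -78.0 kcal/mol: the trifluoromethyl member is lower in reaction energy by 8.0 kcal/mol.

The trifluoromethyl member's reaction energy in a conductor-like polarizable continuum model of toluene amounts to -84.8 kcal/mol, the methyl member's to -77.0 kcal/mol: the trifluoromethyl member is lower in reaction energy by 7.8 kcal/mol.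

The difference, the methyl member's reaction energy less the trifluoromethyl member's, is what a formal exchange would cost or give: the methyl member's reaction forwards together with the trifluoromethyl member's backwards.

On going from the gas phase to the conductor-like model of toluene the reaction energy of the trifluoromethyl member shifts by +1.2 kcal/mol, the one of the methyl member by +1.0 kcal/mol; with its sign, the difference is +8.0 kcal/mol before and +7.8 kcal/mol after the change, 0.2 kcal/mol apart.

For 245 counted pairs from 172 reactions of the class, the median shift of a reaction energy is 1.2 kcal/mol in size, the median change of a difference 0.2 kcal/mol; eight in ten differences change by 0.4 kcal/mol or less; for the 156 pairs that can be ranked in the gas phase, the ranking in the conductor-like model of toluene is the same in 147, reversed in none and too close to call in 9; this pair was itself counted for the class.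

If a further pair from the class is to be judged, take the difference as it stands in the gas phase and use that value in the conductor-like model of toluene: eight pairs out of ten stay within 0.4 kcal/mol; of the 156 ranked pairs the ranking survives in 147; for a single reaction energy the median shift is 1.2 kcal/mol: at least twice a difference's 0.2 kcal/mol; what is measured is the change of medium, not the error of the continuum model.

In this pair the difference changes by 0.2 kcal/mol, within the rule's 0.4 kcal/mol; the ranking is the same both times: the trifluoromethyl member lies lower in the gas phase and in the conductor-like model of toluene.

How often such an estimate holds was counted on some computed cases of the class; for further cases it may hold less often.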